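What exactly changes between the two sides of this step?

Start from the groups at the reacting atoms, as they stand in the drawing: `O=[C:5]([CH:3]=[N+:9]=[N-:1])[CH2:7]Cc1ccc(C(F)(F)F)cc1>>[N:1]#[N:9].O=[C:5]=[CH:3][CH2:7]Cc1ccc(C(F)(F)F)cc1`. The step drawn here, read from left to right, is a Wolff rearrangement.

On the left stands one molecule, a diazo ketone, `O=[C:5]([CH:3]=[N+:9]=[N-:1])[CH2:7]Cc1ccc(C(F)(F)F)cc1`. Read along its reacting atoms, the row runs C7, C5, C3, N9, N1. C5 is the carbonyl carbon, bonded to C3 on one side and to the methylene carbon C7 on the other. C3 bears one hydrogen and the diazo group, whose inner nitrogen N9 has the formal positive charge and whose terminal nitrogen N1 has the formal negative charge. C7 carries a second methylene group, and that one carries a benzene ring with a trifluoromethyl group para to the chain.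

On the right stand two molecules. One is dinitrogen, `[N:1]#[N:9]`, built from N1 and N9. The other is a ketene, `O=[C:5]=[CH:3][CH2:7]Cc1ccc(C(F)(F)F)cc1`, in which C5 has double bonds to oxygen and to C3, and C3 bears C7 with its chain.

Two bonds break: C3-N9 and C7-C5. One bond is new on the product side: C7-C3. C5-C3 rises to a double bond, and N9-N1 rises to a triple bond. The formal charges on N9 and N1 are gone on the right.

The two reaction energies told here are taken between the separate, relaxed molecules of the two sides, as the product side's energy less the reactant side's; in this class one molecule becomes two; the geometries, the harmonic frequencies and the energies all come from one level, B3LYP-D3(BJ)/def2-SVP in the gas phase. In electronic energy the reaction energy is -20.6 kcal/mol, with zero-point energy -23.5 kcal/mol: this step's correction comes to -2.9 kcal/mol. Zero-point energy is what vibrations hold even at absolute zero; two molecules made from one have fewer vibrations together than the one had. Taking every class together, over 8,144 computed steps in which one molecule becomes two, none larger than 24 non-hydrogen atoms, the median correction is -3.8 kcal/mol, four in five from -5.0 kcal/mol to -2.4 kcal/mol; a step of an unknown class can go by this: take 3.8 kcal/mol off its electronic reaction energy, give or take 1.4 kcal/mol. Counting this class alone, 110 steps give a median correction of -2.9 kcal/mol, four in five between -3.0 kcal/mol and -2.7 kcal/mol; this step lies inside that range. For a further step of the class: take 2.9 kcal/mol off its electronic reaction energy to obtain the one with zero-point energy; margin 0.2 kcal/mol, as far as that range reaches from the median; such a margin covers the correction alone and says nothing of how accurate either reaction energy is. For this step the coarser estimate is -24.4 kcal/mol, the computed value -23.5 kcal/mol: 0.9 kcal/mol away, inside the coarser rule's margin of 1.4 kcal/mol. With the class's median, -20.6 kcal/mol less 2.9 kcal/mol, the estimate for this step, -23.5 kcal/mol, meets the computed value to the tenth; the nearer estimate is the class's. For steps of this kind the more reliable ωB97M-V/def2-TZVP puts the electronic reaction energy about 11 kcal/mol lower than B3LYP-D3(BJ)/def2-SVP does, which would make it about -32 kcal/mol for this step.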